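This discussion opens with two members set side by side: the methoxy member, `CC(C)(C)[C:4]#[N+:5][N-:2]C.CO[CH:6]=[CH2:3]>>CO[C@H:6]1[C:4](C(C)(C)C)=[N:5][N:2](C)[CH2:3]1`, and the nitro member, `CC(C)(C)[C:4]#[N+:5][N-:2]C.O=[N+]([O-])[CH:6]=[CH2:3]>>CC(C)(C)[C:4]1=[N:5][N:2](C)[CH2:3][C@H:6]1[N+](=O)[O-]`. In both, the same partner, `C[N-:2][N+:5]#[C:4]C(C)(C)C`, meets a terminal alkene, and the same two bonds form: C4-C6 and N2-C3. C4 is the carbon that carries the tert-butyl group, N2 is the nitrogen that carries the methyl group, and N5 stands between them. C3 is the methylene end of the alkene. The product of each member contains a ring of five atoms as drawn: C4, N5, N2, C3 and C6. At the transition state, the reacting atoms likewise form a ring of five atoms. On the alkene side, C6-C3 drops to a single bond. On the other side, C4-N5 is triple as drawn in the partner and double as drawn in the product.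

The two remaining members take the same course. The methyl member brings `[CH2:3]=[CH:6]C` to that partner, and the formyl member brings `[CH2:3]=[CH:6]C=O`. What differs sits in one place only: the group on C6, the alkene carbon that bonds to C4. C3 bears no group in any member, and the tert-butyl and methyl groups of the partner stay unchanged throughout.

By the atom joined to C6, the four members fall into three sets: oxygen in the methoxy member, nitrogen in the nitro member, and carbon in the methyl and formyl members. A second grouping cuts across the first. In the nitro and formyl members, the atom joined to C6 also has a double bond to oxygen as drawn; in the methoxy and methyl members, that atom has single bonds alone.

Three questions stay open at this point. How high is the barrier for each member? Which quantity changes from member to member along with that barrier? And do the two new bonds give one answer or two? The discussion records what goes along with what among these four members, and it assigns no cause.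

The energies need their terms stated first: unless something else is named, an energy here is an electronic energy at ωB97M-V/def2-TZVP on geometries from B3LYP-D3(BJ)/def2-SVP in the gas phase and a barrier is counted from the separated molecules. Across the four members, the calculation spans a range of 12.4 kcal/mol between the lowest and the highest value of the barrier in electronic energy above the separated molecules at ωB97M-V/def2-TZVP//B3LYP-D3(BJ)/def2-SVP in the gas phase in the series. How does that span divide among them? In rising order of the barrier in electronic energy above the separated molecules at ωB97M-V/def2-TZVP//B3LYP-D3(BJ)/def2-SVP in the gas phase: the nitro member, -3.6 kcal/mol; the formyl member, -2.0 kcal/mol; the methyl member, 7.5 kcal/mol; the methoxy member, 8.8 kcal/mol.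

Now the reaction energies. In rising order of the reaction energy in electronic energy between the separate, relaxed molecules of the two sides at ωB97M-V/def2-TZVP//B3LYP-D3(BJ)/def2-SVP in the gas phase: the nitro member, -70.9 kcal/mol; the methyl member, -69.0 kcal/mol; the formyl member, -67.6 kcal/mol; the methoxy member, -65.8 kcal/mol. Does the reaction energy go along with the barrier here?

Among the four members, in five of the six pairs that differ in both, the lower barrier in electronic energy above the separated molecules at ωB97M-V/def2-TZVP//B3LYP-D3(BJ)/def2-SVP in the gas phase goes with the lower reaction energy between the separate, relaxed molecules of the two sides, in the other one with the higher.

Then the transition state itself: what distance separates C4 from C6? In rising order of the length of C4-C6 at the transition state: the methoxy member, 2.27 Å; the methyl member, 2.38 Å; the formyl member, 2.50 Å, and the nitro member, 2.51 Å, about the same. Does that distance go along with the barrier?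

Among the four members, in every pair that differs in both, the lower barrier in electronic energy above the separated molecules at ωB97M-V/def2-TZVP//B3LYP-D3(BJ)/def2-SVP in the gas phase goes with the longer C4-C6 distance at the transition state; in one further pair the barrier differs though that distance does not.

Then the partner bond: what distance separates N2 from C3? In rising order of the length of N2-C3 at the transition state: the nitro member, 2.17 Å; the formyl member, 2.21 Å; the methoxy member, 2.34 Å, and the methyl member, 2.34 Å, about the same. Does this distance go along with the barrier?

Among the four members, in every pair that differs in both, the lower barrier in electronic energy above the separated molecules at ωB97M-V/def2-TZVP//B3LYP-D3(BJ)/def2-SVP in the gas phase goes with the shorter N2-C3 distance at the transition state; in one further pair the barrier differs though that distance does not.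

The bond orders come next, for the same two bonds. Here, the bond orders are of Wiberg's kind, in the IAO basis, at B3LYP-D3(BJ)/def2-SVP. How much of its change has each new bond made at the transition state? In rising order of the share of its change in bond order that C4-C6 has made at the transition state: the formyl member, 16%, and the nitro member, 16%, about the same; the methyl member, 26%, and the methoxy member, 29%, about the same. For the partner bond, N2-C3 has made 26% of its change in bond order at the transition state of the methoxy member, and N2-C3 has made 25% of its change in bond order at the transition state of the methyl member. In the two members with a double bond to oxygen, N2-C3 has made 28% of its change in bond order at the transition state of the nitro member, and N2-C3 has made 26% of its change in bond order at the transition state of the formyl member. The methyl member has one fact of its own: C4-C6 and N2-C3 are about equally far along at the transition state of the methyl member. As for the place of the saddle point on the path, the transition state is early in all four members.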